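`FC(F)(F)/[CH:3]=[CH:9]/[CH:1]=[CH2:4].C/[CH:7]=[CH:6]/C=O`

Notes on one swap: the group on C3 of the diene is trifluoromethyl in one member and methylthio in the other, and everything else stays put. The trifluoromethyl member is `FC(F)(F)/[CH:3]=[CH:9]/[CH:1]=[CH2:4].C/[CH:7]=[CH:6]/C=O>>C[C@H:7]1[C@@H:3](C(F)(F)F)[CH:9]=[CH:1][CH2:4][C@@H:6]1C=O`; the methylthio member is `CS/[CH:3]=[CH:9]/[CH:1]=[CH2:4].C/[CH:7]=[CH:6]/C=O>>CS[C@@H:3]1[CH:9]=[CH:1][CH2:4][C@@H:6](C=O)[C@@H:7]1C`. Both take the partner `C/[CH:7]=[CH:6]/C=O`, with a methyl group on C7 and a formyl group on C6.

Reading the drawings: C3-C7 forms and C4-C6 forms, and a ring of six carbons closes through C3, C9, C1, C4, C6 and C7. C1-C9 rises to a double bond. C9-C3, C4-C1 and C6-C7 each drop to a single bond. So the varied group sits directly on an atom that gains a bond, C3.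

Open questions: how high is the barrier with each group? Does C3-C7, the new bond at the substituted carbon, look different between the two? What about C4-C6, at the other end of the diene? And where does each step end?

Unless something else is named, an energy here is an electronic energy at ωB97M-V/def2-TZVP on geometries from B3LYP-D3(BJ)/def2-SVP in the gas phase and a barrier is counted from the separated molecules. For the barrier, from the methylthio member to the trifluoromethyl member the barrier in electronic energy above the separated molecules at ωB97M-V/def2-TZVP//B3LYP-D3(BJ)/def2-SVP in the gas phase goes up by 1.2 kcal/mol, from 18.2 kcal/mol to 19.4 kcal/mol.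

Now the transition states, one member beside the other. Charges are IAO charges and bond orders are Wiberg bond orders in the IAO basis, at B3LYP-D3(BJ)/def2-SVP. As for the position along the path, the transition state is early in both members.

The group stands on C3. The next bond to ask about is C3-C7, and with it the charges on the reacting carbons. Across the pair, the two members are about the same in the C3-C7 distance, the charge on C4, the charge on C6 and the charge on C7, all at the transition state. C3 itself, the atom carrying the group, is the one to check now. In the calculation, the charge on C3 at the transition state of the methylthio member, -0.21 e, is more negative than that at the transition state of the trifluoromethyl member, -0.18 e.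

Now C4-C6, the new bond at the methylene end of the diene. C4-C6 at the transition state of the methylthio member, 2.32 Å, is shorter than that bond at the transition state of the trifluoromethyl member, 2.39 Å. Inside each member the two new bonds can be set side by side: C4-C6 at the transition state of the methylthio member, 2.32 Å, is longer than C3-C7, 2.11 Å, and C3-C7 at the transition state of the trifluoromethyl member, 2.13 Å, is shorter than C4-C6, 2.39 Å.

At the product end of the step, the reaction energy in electronic energy between the separate, relaxed molecules of the two sides at ωB97M-V/def2-TZVP//B3LYP-D3(BJ)/def2-SVP in the gas phase for the trifluoromethyl member, -43.0 kcal/mol, is lower than that for the methylthio member, -40.0 kcal/mol. A second barrier figure for the pair goes in the notes too: the barrier in electronic energy above the separated molecules at B3LYP-D3(BJ)/def2-SVP in the gas phase for the methylthio member, 11.4 kcal/mol, and that for the trifluoromethyl member, 11.7 kcal/mol, are about the same.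

Does the C4-C6 distance at the transition state go along with the barrier in this pair?

In this pair the lower barrier in electronic energy above the separated molecules at ωB97M-V/def2-TZVP//B3LYP-D3(BJ)/def2-SVP in the gas phase goes with the shorter C4-C6 distance at the transition state.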